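`CC(=O)OC[C:5]1=[CH:8][C@H:7](C)[S:4](=O)(=O)[CH2:9]1>>CC(=O)OC[C:5](/[CH:8]=[CH:7]/C)=[CH2:9].O=[S:4]=O`

`C[Si](C)(C)O[C:5]1=[CH:8][C@@H:7](C)[S:4](=O)(=O)[CH2:9]1>>C[Si](C)(C)O[C:5](/[CH:8]=[CH:7]/C)=[CH2:9].O=[S:4]=O`

As drawn, from left to right, either reaction is a cheletropic loss of sulfur dioxide from a 3-sulfolene to a diene.

The ring is the same in the acetoxymethyl member and the trimethylsiloxy member: five atoms, C5, C8, C7, S4 and C9, with two oxygens on S4 and a double bond between C5 and C8. C7 carries a methyl group, and C9 is a methylene. In each reaction two bonds break, C7-S4 and C9-S4, and S4 leaves with its two oxygens. C7-C8 rises to a double bond. C5-C9 rises to a double bond as well, and C8-C5 drops to a single bond. The one group that changes sits on C5. In the acetoxymethyl member, C5 carries a methylene joined through oxygen to an acetyl group; in the trimethylsiloxy member, C5 carries an oxygen bonded to a silicon with three methyl groups. C5 keeps its three neighbours and is bonded directly to C9, a carbon that gives up its bond to S4. C7, the other carbon that gives up a bond to S4, is two bonds away from C5. The products are sulfur dioxide and a diene with the carbon chain C9, C5, C8, C7, which keeps the methyl group on C7 and the changed group on C5.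

A barrier means, for both members, the height above the reactant at its lowest located minimum; the energies at both levels rest on the geometries optimised at B3LYP-D3(BJ)/def2-SVP; every barrier below is an electronic energy in the gas phase; a gap is called only where it is larger than 1.0 kcal/mol.

The acetoxymethyl member comes to a barrier of 16.2 kcal/mol at B3LYP-D3(BJ)/def2-SVP, the trimethylsiloxy member to one of 15.1 kcal/mol, a gap of 1.1 kcal/mol with the trimethylsiloxy member as the lower.

At ωB97M-V/def2-TZVP the barrier is 30.7 kcal/mol for the acetoxymethyl member and 29.4 kcal/mol for the trimethylsiloxy member: the two lie 1.3 kcal/mol apart, and the trimethylsiloxy member has the lower barrier.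

Between B3LYP-D3(BJ)/def2-SVP and ωB97M-V/def2-TZVP the two barriers move by +14.5 kcal/mol (the acetoxymethyl member) and +14.3 kcal/mol (the trimethylsiloxy member): the gap (the trimethylsiloxy member's barrier less the acetoxymethyl member's) goes from -1.1 kcal/mol to -1.3 kcal/mol and so moves by 0.2 kcal/mol.

Among 438 counted pairs that 294 reactions of the class form, a gap moves by 0.6 kcal/mol in the median where a barrier moves by 13.9 kcal/mol (sizes alone), and by 1.2 kcal/mol or less in eight pairs of ten; where the gap is called at B3LYP-D3(BJ)/def2-SVP, in 266 pairs, the order holds at ωB97M-V/def2-TZVP in 229, turns in none and is too close to call in 37; this pair is among those counted.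

Should a further pair of this class come up, the estimate of the gap at ωB97M-V/def2-TZVP is the gap at B3LYP-D3(BJ)/def2-SVP, to within 1.2 kcal/mol in eight cases of ten; the barriers themselves move at least twice as far: 13.9 kcal/mol in the median against 0.6 kcal/mol; how true either level is lies outside these numbers.

Here the gap moves by 0.2 kcal/mol, which is within the allowance of 1.2 kcal/mol; the order of the two holds, with the trimethylsiloxy member the lower at B3LYP-D3(BJ)/def2-SVP as at ωB97M-V/def2-TZVP.

How often such an estimate holds was counted on some computed cases of the class; for further cases it may hold less often.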